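What did the forecaster have to work with? It had the drawn structures, the bonds that change, and the method and medium, and no number from the calculation. The reactants are `CO` and `[H]/N=C(\C)C(C)N`, and the products are `C=O` and `CC(N)C(C)N`. With labels on the reacting atoms the step is `[OH:8][CH3:9].[H]/[N:1]=[C:5](\C)C(C)N>>[O:8]=[CH2:9].CC(N)[CH:5](C)[NH2:1]`.

What must change between the two sides? C5-H8 forms and N1-H9 forms. O8-H8 breaks and C9-H9 breaks. C9-O8 rises to a double bond, and C5-N1 drops to a single bond. At the transition state the reacting atoms form a ring of six atoms.

How did the forecaster come to a barrier? The forecaster judged the polarity of the two hydrogen transfers to be awkward. It reasoned that the hydrogen on oxygen would tend to leave as a proton and is nevertheless sent to carbon. It reasoned that the hydrogen on carbon would rather go as a hydride and is nevertheless sent to nitrogen. The forecaster thought that neither reactant carries a strong activating group, and it thought that no acid or base helps. A double hydrogen transfer between two neutral closed-shell molecules should therefore cost a great deal of energy, and the mismatch in polarity should add to that.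

How did it come to the look of the transition state? The forecaster argued that taking hydrogen from the alcohol would cost about what adding it to the imine gives back. The two sides should then lie close in energy, so the transition state was expected to be central. For H9 the forecaster pictured a place about equally distant from C9 and N1, with both bonds to it expected to be stretched.

Bond orders (Wiberg, IAO basis) and IAO charges are ours, at B3LYP-D3(BJ)/def2-SVP on the geometries of the RGD1 data set. The saddle point and the energies are that set's own: electronic energies at B3LYP-D3/TZVP in the gas phase, each side as the set optimised it, each molecule on its own. The set assigned the saddle point to this reaction with a trained classifier, and it reports no path followed from it at a DFT level.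

Where does H9 sit at the saddle point? On the side of the alcohol carbon the optimised structure has C9-H9 at 1.44 Å at the transition state. For that distance, the forecast of 1.35 Å for C9-H9 is 0.09 Å shorter than the calculated value and counts as a hit. On the side of the imine nitrogen it has N1-H9 at 1.21 Å. The forecast of 1.35 Å for N1-H9 is 0.14 Å longer than the calculated value and counts as a hit.

What about the other hydrogen? H8 is found with O8-H8 at 1.16 Å and C5-H8 at 1.41 Å.

How much of its change in bond order has each bond made? For the pair around H9, C9-H9 stands at 62% of its change in bond order, and N1-H9 stands at 61% of its change in bond order. For the pair around H8, O8-H8 stands at 39% of its change in bond order, and C5-H8 stands at 38% of its change in bond order. Over all of them, the four forming and breaking bonds have made 50% of their change in bond order on average. As to the place of the saddle point between the two sides, the blind forecast that the transition state would be central holds: the saddle point is central.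

How do the two sides compare in energy? The calculation gives a reaction energy that comes to 1.2 kcal/mol. The back reaction has a reverse barrier above the separate products that comes to 42.2 kcal/mol.

How high is the forward climb? The data set has a 43.4 kcal/mol barrier above the separate reactants. Against this number, the blind forecast of 42.0 kcal/mol for the barrier lies 1.4 kcal/mol under the calculated value and counts as a hit. A second calculation, at the more reliable ωB97M-V/def2-TZVP//B3LYP-D3(BJ)/def2-SVP and with each molecule at its lowest located minimum, gives this step a forward barrier of 50.6 kcal/mol.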